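`C[Si](C)(C)C[C:4]1=[C:5](F)[C:8](=[O:2])[C:7](=[O:6])[O:10]1`

Question: how high is the barrier of this step, and what number does that barrier take in each kind of energy?

The bonds at stake are O10-C7 and C7-C8, which both break in `C[Si](C)(C)C[C:4]1=[C:5](F)[C:8](=[O:2])[C:7](=[O:6])[O:10]1>>C[Si](C)(C)C[C:4]([C:5](F)=[C:8]=[O:2])=[O:10].[C-:7]#[O+:6]`, and no new bond forms. As drawn, from left to right, this step is a loss of carbon monoxide from a furan-2,3-dione to an alpha-oxoketene. The reactant is drawn with a five-membered ring. C7 departs with O6 as carbon monoxide. C5-C4 drops to a single bond, while O10-C4 rises to a double bond, C8-C5 rises to a double bond and C7-O6 rises to a triple bond. C8 keeps O2 and ends in the ketene unit.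

How high does the saddle point stand above the reactant? How far does that figure move from one kind of energy to the next, and where does the step end up?

Unless the sentence names something else, read every energy as electronic energy at ωB97M-V/def2-TZVP on geometries from B3LYP-D3(BJ)/def2-SVP in the gas phase and every barrier as measured from the reactant at its lowest located minimum. Start with the bare electronic energy: the step has a barrier that comes to 30.4 kcal/mol in electronic energy above the reactant at its lowest located minimum at ωB97M-V/def2-TZVP//B3LYP-D3(BJ)/def2-SVP in the gas phase. Next comes the zero-point term, and the saddle point then has a barrier that comes to 27.6 kcal/mol in electronic energy with zero-point energy above the reactant at its lowest located minimum at ωB97M-V/def2-TZVP//B3LYP-D3(BJ)/def2-SVP in the gas phase. The enthalpy of activation is the difference in enthalpy between the transition state and the reactant: the electronic energy difference plus the zero-point and thermal terms. For this saddle point the calculation finds a barrier that comes to 28.3 kcal/mol in enthalpy above the reactant at its lowest located minimum at ωB97M-V/def2-TZVP//B3LYP-D3(BJ)/def2-SVP in the gas phase. Free energy is the next kind, and here the step shows a barrier that comes to 26.6 kcal/mol in free energy (harmonic, 1 atm) above the reactant at its lowest located minimum at ωB97M-V/def2-TZVP//B3LYP-D3(BJ)/def2-SVP in the gas phase. The low modes are then treated after Grimme. This treatment yields a barrier that comes to 26.8 kcal/mol in free energy (low modes after Grimme, 1 atm) above the reactant at its lowest located minimum at ωB97M-V/def2-TZVP//B3LYP-D3(BJ)/def2-SVP in the gas phase. The standard state is the last thing to change. Taken to the other standard state, the harmonic treatment yields a barrier that comes to 26.6 kcal/mol in free energy (harmonic, 1 M) above the reactant at its lowest located minimum at ωB97M-V/def2-TZVP//B3LYP-D3(BJ)/def2-SVP in the gas phase. The Grimme treatment at that standard state yields a barrier that comes to 26.8 kcal/mol in free energy (low modes after Grimme, 1 M) above the reactant at its lowest located minimum at ωB97M-V/def2-TZVP//B3LYP-D3(BJ)/def2-SVP in the gas phase.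

Now for where the step leads. The step has a 19.8 kcal/mol reaction energy in electronic energy between the minima at the two ends of the path at ωB97M-V/def2-TZVP//B3LYP-D3(BJ)/def2-SVP in the gas phase. The path ends with a 25.6 kcal/mol reaction energy in electronic energy between the minima at the two ends of the path at B3LYP-D3(BJ)/def2-SVP in the gas phase.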